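The 3-cyanophenyl member: `N#Cc1cccc([C@:7]23O[C@H:4]([CH:2]=[CH:1]2)[C:3](C(F)(F)F)=[C:6]3C(F)(F)F)c1>>N#Cc1cccc(-[c:7]2o[cH:4][c:3](C(F)(F)F)[c:6]2C(F)(F)F)c1.[CH:1]#[CH:2]`. The difluoromethyl member: `FC(F)[C@@:7]12O[C@@H:4]([CH:2]=[CH:1]1)[C:3](C(F)(F)F)=[C:6]2C(F)(F)F>>FC(F)[c:7]1o[cH:4][c:3](C(F)(F)F)[c:6]1C(F)(F)F.[CH:1]#[CH:2]`. As drawn, from left to right, either reaction is a retro-Diels-Alder loss of an alkyne from a 7-oxanorbornadiene to a furan.

One group differs between the two structures: the substituent on C7. In the 3-cyanophenyl member C7 carries a benzene ring through one ring carbon, with the cyano group meta to that attachment; in the difluoromethyl member C7 carries a carbon bearing two fluorines and one hydrogen.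

Each reactant is a bicycle: a six-membered carbon ring with an oxygen bridge across it. C7 and C4 are the bridgeheads, both bonded to the bridging oxygen, and C4 carries a hydrogen. Two carbon bridges link them. In one, C1 sits on C7, C2 sits on C4, and C1 and C2 share a double bond. In the other, C6 sits on C7, C3 sits on C4, C6 and C3 share a double bond, and each bears a trifluoromethyl group.

In both members two bonds break, C7-C1 and C4-C2, and no bond forms. The varied group therefore stands directly on a reacting atom, at one end of C7-C1.

The C1 and C2 pair leaves as acetylene, with C2-C1 a triple bond. In the furan, whose ring runs through the oxygen, C7, C6, C3 and C4, C6-C3 drops to a single bond, and C7-C6 and C3-C4 each rise to a double bond. The substituents on C7, C6 and C3 stay in place on the furan.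

No lower barrier is named where the two lie within 1.0 kcal/mol; each structure is the one optimised at B3LYP-D3(BJ)/def2-SVP, whatever the level of its energy; electronic energy and the gas phase hold for every barrier here; either member's barrier starts from the reactant at its lowest located minimum. The barriers at B3LYP/def2-SVP are 34.3 kcal/mol for the 3-cyanophenyl member and 37.2 kcal/mol for the difluoromethyl member, a gap of 2.9 kcal/mol with the 3-cyanophenyl member as the lower. At B3LYP-D3(BJ)/def2-SVP one finds a barrier of 34.3 kcal/mol for the 3-cyanophenyl member and of 37.0 kcal/mol for the difluoromethyl member: the two lie 2.7 kcal/mol apart, and the 3-cyanophenyl member has the lower barrier. From B3LYP/def2-SVP to B3LYP-D3(BJ)/def2-SVP the 3-cyanophenyl member's barrier moves by 0.0 kcal/mol and the difluoromethyl member's by -0.2 kcal/mol; the difluoromethyl member's barrier less the 3-cyanophenyl member's makes a gap of +2.9 kcal/mol before the change and of +2.7 kcal/mol after, a move of 0.2 kcal/mol. Across 202 counted pairs of 157 reactions in this class, the median size of a barrier's move is 0.4 kcal/mol, that of a gap's move 0.2 kcal/mol; 0.4 kcal/mol or less holds for eight of ten gaps; counted over the 92 pairs whose gap is called at B3LYP/def2-SVP: the same order at B3LYP-D3(BJ)/def2-SVP in 88, the other order in none, too close to call in 4; this pair is among those counted. Turning to a further pair of the class, the estimate of the gap at B3LYP-D3(BJ)/def2-SVP is the gap at B3LYP/def2-SVP, to within 0.4 kcal/mol in eight cases of ten; the barriers themselves move at least twice as far: 0.4 kcal/mol in the median against 0.2 kcal/mol; none of these numbers says how accurate either level is. The gap of this pair moves by 0.2 kcal/mol, which lies within the 0.4 kcal/mol of eight in ten; the order of the two holds, with the 3-cyanophenyl member the lower at B3LYP/def2-SVP as at B3LYP-D3(BJ)/def2-SVP.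

How often such an estimate holds was counted on some computed cases of the class; for further cases it may hold less often.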